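`FC(F)(F)c1cccc([CH2:8][OH:7])c1.C1CC1[CH:1]=[O:3]`

What does swapping the group on C8 do to this double hydrogen transfer?

Let us begin with the drawings. The first reaction is `FC(F)(F)c1cccc([CH2:8][OH:7])c1.C1CC1[CH:1]=[O:3]>>FC(F)(F)c1cccc([CH:8]=[O:7])c1.C1CC1[CH2:1][OH:3]`, where C8 carries a 3-(trifluoromethyl)phenyl group. The second is `C1COC([CH2:8][OH:7])O1.C1CC1[CH:1]=[O:3]>>C1COC([CH:8]=[O:7])O1.C1CC1[CH2:1][OH:3]`, where C8 carries a 1,3-dioxolan-2-yl group. Both reactions use the same aldehyde, `[O:3]=[CH:1]C1CC1`, with a cyclopropane ring on C1. In both, H8 moves from C8 to C1 and H7 moves from O7 to O3. The changed group sits directly on C8, an atom that loses a bond.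

Now look at what the structures alone suggested. The forecaster reasoned that C8 would take on partial positive charge in the transition state. It reasoned that the phenyl ring would spread this charge and conjugate with the forming carbonyl. The meta trifluoromethyl group was thought to weaken this benefit and leave the conjugation in place. The two ring oxygens of the other group were expected to withdraw electron density inductively and offer no conjugation. The forecaster expected the 3-(trifluoromethyl)phenyl member to have the lower barrier and guessed the size of the gap.

Unless something else is named, barriers are counted from the separated molecules and given in electronic energy, in the gas phase, at ωB97M-V/def2-TZVP//B3LYP-D3(BJ)/def2-SVP. The blind forecast that the 3-(trifluoromethyl)phenyl member would have the lower barrier holds: the barrier in electronic energy above the separated molecules at ωB97M-V/def2-TZVP//B3LYP-D3(BJ)/def2-SVP in the gas phase for the 3-(trifluoromethyl)phenyl member, 27.8 kcal/mol, is lower than that for the 1,3-dioxolan-2-yl member, 31.8 kcal/mol. On the size of the gap, the blind forecast of 3.0 kcal/mol for the gap by which the 3-(trifluoromethyl)phenyl member would lie below the other, both barriers taken in electronic energy above the separated molecules at ωB97M-V/def2-TZVP//B3LYP-D3(BJ)/def2-SVP in the gas phase, came out 1.0 kcal/mol too small, which counts as a hit. Stated directly, the barrier in electronic energy above the separated molecules at ωB97M-V/def2-TZVP//B3LYP-D3(BJ)/def2-SVP in the gas phase of the 3-(trifluoromethyl)phenyl member lies 4.0 kcal/mol below that of the 1,3-dioxolan-2-yl member.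

Now to the transition states. Bond orders are Wiberg bond orders in the IAO basis and charges are IAO charges, at B3LYP-D3(BJ)/def2-SVP. The changed group stands on C8. The bonds to ask about next are H8-C8 and H8-C1. At the transition state of the 1,3-dioxolan-2-yl member, H8-C8 and H8-C1 are about equally far along. Then come the two bonds at H7, where H7-O3 and O7-H7 are about equally far along at the transition state of the 1,3-dioxolan-2-yl member. Turning to the other member, H8-C1, H7-O3, H8-C8 and O7-H7 are about equally far along at the transition state of the 3-(trifluoromethyl)phenyl member. As for the position on the path, the transition state is central in both members.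

Across the rest of the saddle point, the two members are about the same in the mean share of their change in bond order that the four forming and breaking bonds have made, the charge on H8, the charge on C8, the charge on O7, the charge on H7, the charge on C1, the charge on O3 and the synchronicity, all at the transition state.

At the end of the step, the reaction energy in electronic energy between the separate, relaxed molecules of the two sides at ωB97M-V/def2-TZVP//B3LYP-D3(BJ)/def2-SVP in the gas phase for the 1,3-dioxolan-2-yl member, 8.3 kcal/mol, is higher than that for the 3-(trifluoromethyl)phenyl member, 0.4 kcal/mol. Finally, the barrier in electronic energy above the separated molecules at B3LYP-D3(BJ)/def2-SVP in the gas phase for the 1,3-dioxolan-2-yl member, 23.1 kcal/mol, is higher than that for the 3-(trifluoromethyl)phenyl member, 18.6 kcal/mol.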